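In `[H]/N=[C:4](\C/[C:6](C(=O)O)=[N:9]/[H])[CH2:8][OH:5]>>[O:5]=[CH2:8].[H]/N=[C:4]1\C[C:6]1(C(=O)O)[NH2:9]`, C6-C4 and N9-H5 have to form, and C8-C4 and O5-H5 have to break. Its class: steps of two public data sets, computed anew, in which bonds between the same elements form, break and change their order in the same pattern. The reactant `[H]/[N:9]=[C:6](/C/[C:4]([CH2:8][OH:5])=N\[H])C(=O)O` is a neutral open chain with two imine carbons, C4 and C6, joined through one methylene carbon. C4 bears an imine nitrogen with its hydrogen, the bridging methylene and a hydroxymethyl group, whose carbon is C8 and whose hydroxyl group consists of O5 and H5. C6 bears the imine nitrogen N9 with its hydrogen, the bridging methylene and a carboxylic acid group. The chain holds no ring and no formal charge. Six atoms take part in the bond changes: C4, C6, N9, H5, O5 and C8. At the saddle point these reacting atoms form a ring of six atoms. The imine nitrogen on C4, the carboxylic acid group and the bridging methylene stand outside the list of bonds that change. H5 is the one hydrogen that changes its partner: the O5-H5 bond breaks and the N9-H5 bond forms. C8-C4 breaks, and the hydroxymethyl group leaves C4. C8-O5 rises to a double bond, and C8 and O5 depart as formaldehyde `[CH2:8]=[O:5]`. C6-N9 drops to a single bond. The second product `[H]/N=[C:4]1\C[C:6]1([NH2:9])C(=O)O` holds a new three-membered ring of C4, C6 and the methylene carbon; in it C4 remains an imine carbon, and C6 bears the carboxylic acid group and an amino group built on N9 and H5. The geometries come from B3LYP-D3(BJ)/def2-SVP; the barriers, electronic energies in the gas phase, count from the minimum at the reactant end of the path. From M06-2X/def2-TZVP to ωB97M-V/def2-TZVP this step's barrier goes from 75.9 kcal/mol to 76.7 kcal/mol: by +0.8 kcal/mol. Of its class 31 steps are computed alike: for them that move has a median of -0.4 kcal/mol, and eight of ten lie between -1.3 kcal/mol and +0.8 kcal/mol: this step lies at the upper edge of that span. Between M06-2X/def2-TZVP and ωB97M-V/def2-TZVP the class's median move is small, -0.4 kcal/mol: on a next step of this class computed alike it is the allowance that counts: 1.2 kcal/mol around the barrier at M06-2X/def2-TZVP with the median added, as in eight of ten or more of these steps. For this step the sum is 75.5 kcal/mol and the barrier at ωB97M-V/def2-TZVP 76.7 kcal/mol: 1.2 kcal/mol apart, within the allowance; taken as it is, the barrier at M06-2X/def2-TZVP misses that at ωB97M-V/def2-TZVP by 0.8 kcal/mol; this step is one of the 31 steps counted.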